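How far along its path does the saddle point of this step lie, and where does that stand among steps of its kind?

Let us start with what the drawing itself tells us: `Cl[C:7]#[N+:6][O-:3].CC[C:8](C(=O)OC)=[CH2:1]>>CC[C@@:8]1(C(=O)OC)[O:3][N:6]=[C:7](Cl)[CH2:1]1`. On the left stand two molecules, `[O-:3][N+:6]#[C:7]Cl` and `[CH2:1]=[C:8](CC)C(=O)OC`. In `[O-:3][N+:6]#[C:7]Cl`, three atoms in a row take part: O3 carries a formal negative charge, N6 carries a formal positive charge, and C7 is joined to N6 by a triple bond. C7 bears a single substituent, a chlorine atom. O3 is a terminal atom and bears no group. In `[CH2:1]=[C:8](CC)C(=O)OC`, the reacting atoms are the two carbons of the double bond C1-C8. C1 is a methylene end, with two hydrogens and no other group. C8 carries two groups: an ethyl group and a methyl ester group, attached through its carbonyl carbon. The two ends of this double bond therefore differ, with every substituent on C8.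

The step drawn here, read from left to right, is a 1,3-dipolar cycloaddition of a nitrile oxide to an alkene.

Now read the labelled atoms across to the product, `CC[C@:8]1(C(=O)OC)[CH2:1][C:7](Cl)=[N:6][O:3]1`. Two bonds form. C7-C1 joins the carbon of the nitrile oxide to the methylene end, and O3-C8 joins the oxygen to the carbon that bears the ethyl and ester groups. With these two new bonds a ring closes through C8, O3, N6, C7 and C1. C1-C8 drops to a single bond. C7-N6, drawn as a triple bond on the left, is drawn as a double bond on the right. The formal charges on O3 and N6 are gone from the drawing of the product. No atom leaves: the product holds every atom of both molecules.

Look again at the groups, now in their new places. The chlorine atom stays on C7, which is a ring carbon with its double bond to N6. C1 is a ring methylene between C7 and C8. C8 keeps its ethyl and ester groups and has O3 and C1 as its other two neighbours, and one configuration is drawn at this carbon. O3 stands between N6 and C8.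

How far have C7-C1 and O3-C8 come at the saddle point?

How far a bond has come means the share that it has made of its change in Wiberg bond order between the path's two ends; energies are electronic, at B3LYP-D3(BJ)/def2-SVP, in the gas phase, counted from the complex of the two partners.

8.1 kcal/mol up to the saddle point, -45.3 kcal/mol from end to end of the path.

The saddle point in numbers: C7-C1 2.26 Å (bond order 0.24) and O3-C8 2.53 Å (bond order 0.13).

19%: so far, on the mean, the two forming bonds have come at the saddle point; over 1,461 steps of the class, computed alike, the median is 26%, and the middle eight tenths run from 21% to 31%: this step lies under the lower end of that span.

Up to a reaction energy of -34.6 kcal/mol, their median, these steps make up the more downhill half, with saddle points at a median of 24%; the other half at 29%: in this class the bonds have come less far at the saddle points of the more downhill steps; this step is of the more downhill half.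

Its class beside two others computed alike, in the order of their median reaction energies; each gives that median and the median of how far the bonds have come at the saddle points: this step's own class, 1,461 steps: -34.6 kcal/mol, 26%; 434 steps of the kind a 1,3-dipolar cycloaddition of an azide to an alkene: -21.0 kcal/mol, 35%; 46 steps of the kind a 1,3-shift of a silyl group from nitrogen to oxygen: +9.2 kcal/mol, 51%.

Within 5 points of the median of this step's class: there lie eight of ten or more of its steps, and so much a next step of the class has to allow for; less far the more downhill that next step is. For steps of this kind the more reliable ωB97M-V/def2-TZVP puts the reaction energy about 10 kcal/mol lower than B3LYP-D3(BJ)/def2-SVP does, which would make it about -55 kcal/mol for this step. At ωB97M-V/def2-TZVP the median reaction energy for this step's class would be about -45 kcal/mol in place of -34.6 kcal/mol.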